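`[Pd+:2]([c:1]1c(cc2c(c(oc2c1)N)C(OC)=O)O)(<-[OH:4][B-:6]1([c:5]2ccc(F)cc2)OCCO1)<-[P:3](c1ccccc1)(c1ccccc1)c1ccccc1`

A: Both sides of the step keep the benzofuran on Pd2, and both keep O4 between Pd2 and B6. `[Pd+:2]([c:1]1c(cc2c(c(oc2c1)N)C(OC)=O)O)(<-[OH:4][B-:6]1([c:5]2ccc(F)cc2)OCCO1)<-[P:3](c1ccccc1)(c1ccccc1)c1ccccc1>>[Pd:2]([c:5]1ccc(F)cc1)(<-[OH:4][B:6]1OCCO1)([c:1]1cc2oc(c(c2cc1O)C(OC)=O)N)<-[P:3](c1ccccc1)(c1ccccc1)c1ccccc1`

B: What happens here is an aryl transfer from boron to palladium (a transmetalation).

A: At the outset Pd2 holds the benzofuran through C1 and also holds the hydroxyl oxygen O4, while B6 holds O4, the fluorophenyl group through C5 and the oxygens of a glycol ring.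

B: The drawing leaves it out, but C5 bridges B6 and Pd2 from the start. Pd2-C5 forms and C5-B6 breaks.

A: Which ligand fills the remaining place on Pd2?

B: The phosphine is triphenylphosphine, bound through P3.

A: Where do the results come from?

B: The source of energies and coordinates is a neural network potential, OrbMol v2.

A: The forecaster, given only the drawing, took palladium for a square-planar cation and boron for a negatively charged boronate whose bond to the ipso carbon was already long and electron-rich. The forecaster judged that the fluorine withdrew slightly but hardly hindered migration. The forecaster reasoned that the hydroxyl bridge held the centres together, so the ring of palladium, O4, boron and C5 only had to tighten at palladium and open at boron. The forecaster therefore pictured a modest barrier, raised somewhat by ring strain and by C5 sitting opposite the strongly donating phosphine. The forecaster placed the saddle point early to middling, since contact between palladium and C5 already existed. The forecaster weighed the new palladium-aryl bond and a neutral, oxygen-stabilised boron against a weakly donating O4 and crowded aryl groups, and concluded that the step ran clearly downhill.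

B: What did the calculation find for the energy?

A: Gas-phase electronic energy is meant, counted from the starting form.

B: The path passes through a saddle point 11.2 kcal/mol above the start.

A: The barrier is that of one starting conformer.

B: The guess for the barrier, 9.0 kcal/mol, turned out 2.2 kcal/mol too low.

A: The same summit sets a barrier of 12.9 kcal/mol for the way back.

B: The step ends 1.7 kcal/mol below its start.

A: The forecast of -14.0 kcal/mol for the end minus the start was 12.3 kcal/mol too low.

B: What did the calculation learn from?

A: The potential was fitted to ωB97M-V in def2-TZVPD.

B: What happens to the forming bond?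

A: Pd2-C5 reads 2.14 Å at the top, against 2.36 Å at the outset and 2.03 Å at the finish. On the forming bond at the transition state the forecaster named 2.20 Å, which is 0.06 Å too long.

B: And the breaking bond?

A: C5-B6 is 1.64 Å at the outset and 1.99 Å at the top. The guess of 1.85 Å for the breaking bond at the saddle point lay 0.14 Å too short.

B: What does boron do meanwhile?

A: The sum of the three oxygen-boron-oxygen angles at B6 reads 341° at the top, against 325° at the outset and 360° at the finish.

B: How do the groups on Pd2 sit at the top?

A: At the top the four atoms on Pd2 pair off, C5 across from P3 and O4 across from C1. The angle C1-Pd2-C5 runs from 104° through 90° at the top to 84°.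

B: What about the other bonds to Pd2?

A: Pd2-P3 goes from 2.23 Å through 2.29 Å at the top to 2.36 Å. Pd2-O4 moves from 2.12 Å at the outset to 2.16 Å at the top. Pd2-C1 keeps the value 1.99 Å from start to end.

B: No further arrangement of the groups round palladium was computed.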